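The bonds to be made and broken are read off the reaction as drawn: `COC(=O)[C:5]1=[CH:1][C@H:7]2C[C@@H](C(F)(F)F)[C@@H:9]1[O:3][C:8]2=O>>COC(=O)[C:5]1=[CH:9][C@H](C(F)(F)F)C[CH:7]=[CH:1]1.O=[C:8]=[O:3]`. As drawn, from left to right, this step is a retro-Diels-Alder loss of carbon dioxide from the bicyclic adduct of a 2-pyrone and an alkene.

C7-C8 breaks and C9-O3 breaks. The drawing pairs no two atoms that stand apart in the reactant, and the new bonds of the product side are new double bonds between atoms that are already joined. The reactant holds a six-membered carbocycle, spanned by a lactone bridge of two atoms. That bridge runs from C9 through the ring oxygen O3 and the carbonyl carbon C8 to C7, and C7 and C9 are the bridgeheads. Between them, on one side of the carbocycle, lies the double bond C1-C5; on the other side lie a methylene carbon, bonded to C7, and a carbon bearing the trifluoromethyl group, bonded to C9. C5 carries the methyl ester group, while C1, C7 and C9 each carry one hydrogen.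

The product side holds two molecules. One is carbon dioxide, `O=[C:8]=[O:3]`, made up of C8, O3 and the carbonyl oxygen of the lactone; there O3-C8 rises to a double bond. The other is `COC(=O)[C:5]1=[CH:9][C@H](C(F)(F)F)C[CH:7]=[CH:1]1`, a six-membered carbocycle with two double bonds. In it C7-C1 rises to a double bond, C5-C9 rises to a double bond, and C1-C5 drops to a single bond, which links the two new double bonds.

Electronic energies in the gas phase are used throughout; reaction energies are differences between the separate, relaxed molecules of the two sides; the geometries come from B3LYP-D3(BJ)/def2-SVP and stay the same at both levels. For this step the calculation gives a reaction energy of -3.2 kcal/mol at B3LYP-D3(BJ)/def2-SVP and of -2.7 kcal/mol at ωB97M-V/def2-TZVP, a shift of +0.5 kcal/mol. Within the class, over 384 counted steps, the same change of level shifts the reaction energy by +1.5 kcal/mol in the median, by +0.7 kcal/mol to +2.7 kcal/mol in eight of ten; among those counted, this step lies under that span. For a further step in this class, add 1.5 kcal/mol to the value at B3LYP-D3(BJ)/def2-SVP, and the result estimates that step's reaction energy at ωB97M-V/def2-TZVP, allowing 1.2 kcal/mol, as far as that span reaches from the median; that margin is on the change of level alone. This step by the rule: -3.2 kcal/mol plus 1.5 kcal/mol comes to -1.7 kcal/mol, where ωB97M-V/def2-TZVP gives -2.7 kcal/mol; the two values lie 1.0 kcal/mol apart, inside the margin; since the margin is the span's longer side, a step beyond the end nearer the median can still lie inside it.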